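On the left of `COC(=O)[N-:6]/[N+:9](C)=[N:3]/C.Br[C:5]#[CH:2]>>COC(=O)[N:6]1[N:9](C)[N:3](C)[CH:2]=[C:5]1Br`, a methyl ester group sits on N6, which carries the negative formal charge, a methyl group sits on the central N9, which carries the positive formal charge, and a second methyl group sits on N3. The alkyne `[CH:2]#[C:5]Br` has bromine on C5 and hydrogen on C2, the two ends of its triple bond. As drawn, from left to right, this step is a 1,3-dipolar cycloaddition of an azimine to an alkyne. Two bonds form: N3-C2 joins the methyl-bearing nitrogen to the carbon that bears hydrogen, and N6-C5 joins the ester-bearing nitrogen to the carbon that bears bromine. The N3-N9 double bond drops to a single bond. The C2-C5 triple bond becomes a double bond. The product `COC(=O)N1C(Br)=CN(C)N1C` is a five-membered ring of three adjacent nitrogens and two carbons, and all its atoms are neutral as drawn. Nothing was optimised in a solvent model: the gas-phase geometries are kept, and the energy in such a model is computed on them as they are; every barrier is taken from the separated molecules; barriers are told in electronic energy, at B3LYP-D3(BJ)/def2-SVP. This step's barrier stands at 6.4 kcal/mol in the gas phase and at 8.3 kcal/mol in a conductor-like polarizable continuum model of toluene: a change of +1.9 kcal/mol. With 406 steps of this class counted, the median of the shifts is +2.0 kcal/mol, and +0.8 kcal/mol to +3.3 kcal/mol is the span of eight in ten; this step is one of the counted; it lies within that span. Turning to a further step of this class, add 2.0 kcal/mol to its barrier in the gas phase to estimate the one in the conductor-like model of toluene, the margin being 1.3 kcal/mol, the farthest that the span runs from its median; that margin is on the change of medium alone; the margin of this class is larger than half of its median shift (1.3 kcal/mol against 2.0 kcal/mol): in eight of ten counted steps the barrier shifts the same way, by +0.8 kcal/mol at one end and +3.3 kcal/mol at the other. Worked through for this step, 6.4 kcal/mol plus 2.0 kcal/mol equals 8.4 kcal/mol; in the conductor-like model of toluene the calculation finds 8.3 kcal/mol, a distance of 0.1 kcal/mol, inside the margin; with nothing added the gap would be 1.9 kcal/mol.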